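I start at the reactant end, with every bond as drawn. The molecule is `C/C=[CH:1]\[NH:7][CH:3]=[O:4]`. I read it slowly. A propenyl group ends in C1. C1 is bonded to N7. N7 carries a hydrogen and is bonded to C3. C3 is the formyl carbon, with its own hydrogen and a double bond to O4. That is the whole chain I care about: C1, N7, C3, O4.

Now the product, `[H]/[N:7]=[CH:3]/[O:4]/[CH:1]=C\C`. The propenyl group is still there, with the same geometry at its double bond as drawn. But C1 now sits on O4. N7 has kept its hydrogen and is drawn with a double bond to C3. I write the bookkeeping down. C1-O4 forms. C1-N7 breaks. C3-N7 rises to a double bond. C3-O4 drops to a single bond. The alkenyl carbon moves from one end of the amide unit to the other.

I count the atoms involved at the saddle point. C1, N7, C3 and O4: the reacting atoms form a ring of four atoms there.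

My questions, written down and left open. Does the path run through one stage or several? Where on the path does the transition state lie? How long are C1-O4 and C1-N7 in the middle of the stretch, and what are their bond orders there? How high is the barrier? And what does the molecule look like near the product end?

I fix my conventions. One note on the measure of bonding: bond orders are Wiberg bond orders in the IAO basis. One note on energies: unless something else is named, an energy here is an electronic energy at B3LYP-D3(BJ)/def2-SVP in the gas phase, and a barrier is counted from the minimum at the reactant end of the path.

The stage count comes out of the computed path directly: the path has a single stage. I commit to that and walk on.

I go to the middle of the stretch. What I want to see there is C1 between its two partners, N7 on one side and O4 on the other. I look at both distances and both bond orders side by side. In the optimised path, 50% into the stretch of the path in which the bonds change, the electronic energy at B3LYP-D3(BJ)/def2-SVP in the gas phase stands at 66.8 kcal/mol above the minimum at the reactant end of the path; C1-O4 is 1.87 Å long (bond order 0.42), C1-N7 is 1.88 Å long (0.55).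

Next I ask where each of the two bonds passes its own midpoint. For the new bond, C1-O4 reaches half of its change at 55% of the stretch of the path in which the bonds change. For the old one, C1-N7 reaches half of its change at 51% of that stretch.

Now the saddle point itself. Where is it? On this path the transition state comes at 54% of that stretch. As a description of its position, judged by how far the bond changes have come, the transition state is central.

How high is it? The calculation gives a 67.4 kcal/mol barrier in electronic energy above the minimum at the reactant end of the path at B3LYP-D3(BJ)/def2-SVP in the gas phase. On the same geometries, a second level yields a 65.2 kcal/mol barrier in electronic energy above the minimum at the reactant end of the path at ωB97M-V/def2-TZVP//B3LYP-D3(BJ)/def2-SVP in the gas phase.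

One stop is left, close to the product end. There I look at C1 again, at its distance to O4 and at its distance to N7, and at the energy that goes with them. I find that 96% into the stretch of the path in which the bonds change, the electronic energy at B3LYP-D3(BJ)/def2-SVP in the gas phase stands at 35.6 kcal/mol above the minimum at the reactant end of the path; C1-O4 is 1.47 Å long (bond order 0.90), C1-N7 is 2.26 Å long (0.05).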